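Read the drawing with me, starting with the groups that sit on and next to the reacting atoms: `Fc1cc(F)cc([C:3]([CH:10]=[C:4]=[O:5])=[O:8])c1.[CH:6]#[CH:1]>>Fc1cc(F)cc(-[c:3]2[cH:10][c:4](=[O:5])[cH:1][cH:6][o:8]2)c1`. As drawn, from left to right, this step is a [4+2] cycloaddition of an alpha-oxoketene with an alkyne to a 4H-pyran-4-one.

What do you see in the first molecule, `[O:5]=[C:4]=[CH:10][C:3](=[O:8])c1cc(F)cc(F)c1`? C3 is a ketone carbon. It carries O8 by a double bond, and it also carries a phenyl ring with a fluorine atom at each of the two meta positions. Next to it stands C10, which bears one hydrogen and links C3 to C4. C4 is the ketene carbon, double-bonded to C10 and to O5, and it bears no hydrogen.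

And the second molecule, `[CH:6]#[CH:1]`? That is acetylene: C6 and C1 are joined by a triple bond, and each of them carries one hydrogen and no other group.

Which atoms get joined? The ketone oxygen O8 meets C6, and the ketene carbon C4 meets C1. Two bonds form and none breaks: O8-C6 forms as a new carbon-oxygen bond, and C4-C1 forms as a new carbon-carbon bond.

What happens to the bonds in between? O8-C3 drops to a single bond, and C10-C4 drops to a single bond. C3-C10 rises to a double bond. C6-C1 drops to a double bond.

What is new in the product, `[O:5]=[c:4]1[cH:1][cH:6][o:8][c:3](-c2cc(F)cc(F)c2)[cH:10]1`? It holds a six-membered ring of C3, C10, C4, C1, C6 and O8, with O8 as the ring oxygen. C3 bears the difluorophenyl ring, C4 bears the carbonyl oxygen O5, and C10, C1 and C6 each bear one hydrogen.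

Counted from the separated molecules; in this class two molecules meet at the saddle point; all at B3LYP-D3(BJ)/def2-SVP in the gas phase, the geometries and harmonic frequencies too. Vibrations keep half a quantum each even at absolute zero: the zero-point energy; its change on the way to the saddle point goes into the barrier. The barrier goes from 14.4 kcal/mol in electronic energy to 15.6 kcal/mol with zero-point energy: by +1.2 kcal/mol. Over 239 counted reactions of the class: a median of +1.0 kcal/mol, +0.7 kcal/mol to +1.3 kcal/mol for four in five. Among these reactions a correction of +1.0 kcal/mol brought the electronic barrier to the one with zero-point energy, within a margin of 0.3 kcal/mol, in at least four cases in five. Here: 15.4 kcal/mol by the sum, 15.6 kcal/mol by the calculation: 0.2 kcal/mol apart, inside the margin. This step's electronic barrier is better taken from ωB97M-V/def2-TZVP, which on the same geometries gives 22.3 kcal/mol.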